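I start with what is drawn. The ring is `Cl[c:6]1o[cH:8][cH:3][cH:9]1`. Chlorine sits on C6, beside the ring oxygen. C8 is the other carbon beside that oxygen, and it carries hydrogen. The partner is `COC(OC)[CH:7]=[O:1]`. C7 and O1 make the carbonyl. A dimethoxymethyl group sits on C7.

Two bonds must form, and I see two ways to pair the ends. One way is ortho, with C6-C7 and C8-O1 as the new bonds: `Cl[c:6]1o[cH:8][cH:3][cH:9]1.COC(OC)[CH:7]=[O:1]>>COC(OC)[C@H:7]1[C@:6]2(Cl)O[C@@H:8]([CH:3]=[CH:9]2)[O:1]1`. The other way is meta, with C8-C7 and C6-O1 as the new bonds: `Cl[c:6]1o[cH:8][cH:3][cH:9]1.COC(OC)[CH:7]=[O:1]>>COC(OC)[C@@H:7]1[C@@H:8]2O[C@@:6](Cl)([CH:9]=[CH:3]2)[O:1]1`. Each pairing goes by two names, endo and exo. That gives four paths: endo ortho, exo ortho, exo meta and endo meta. In all four, C7-O1 drops to a single bond. The ring bonds C6-C9 and C3-C8 drop to single bonds, and C3-C9 rises to a double bond. The reacting atoms form a ring of six atoms at each transition state.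

Now the forecast from the structures alone. One would expect C7 to be the electron-poor end of the carbonyl. One would also expect the chlorine on C6 to push the largest diene coefficient toward C8. The forecaster reasoned that C7 would then bond to C8, and that O1 would bond to C6. The ortho pairing was thought to be electronically mismatched. Both ortho paths should sit clearly above both meta paths. The forecaster reasoned that the dimethoxymethyl group would offer the diene no pi overlap. Endo should therefore gain nothing, and exo should lie below endo in each pairing. The forecaster expected that the barriers would rise in the order exo meta, endo meta, exo ortho, endo ortho.

The level is ωB97M-V/def2-TZVP//B3LYP-D3(BJ)/def2-SVP in the gas phase, the energies are given in electronic energy and a barrier is counted from the separated molecules, unless something else is named. On the four barriers: the blind forecast that the barriers would rise in the order the exo meta path, the endo meta path, the exo ortho path and the endo ortho path holds as far as the calculation tells them apart: in rising order of the barrier in electronic energy above the separated molecules at ωB97M-V/def2-TZVP//B3LYP-D3(BJ)/def2-SVP in the gas phase: the endo meta path, 19.6 kcal/mol, and the exo meta path, 19.8 kcal/mol, about the same; the endo ortho path, 21.4 kcal/mol, and the exo ortho path, 22.1 kcal/mol, about the same.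

I set the meta pair side by side. The barrier in electronic energy above the separated molecules at ωB97M-V/def2-TZVP//B3LYP-D3(BJ)/def2-SVP in the gas phase of the exo meta path and that of the endo meta path lie 0.2 kcal/mol apart, which counts as about the same. I stop there: the endo meta path and the exo meta path lie too close to name a winner. Now I take the endo pair across the two pairings. Here the barrier in electronic energy above the separated molecules at ωB97M-V/def2-TZVP//B3LYP-D3(BJ)/def2-SVP in the gas phase of the endo ortho path lies 1.8 kcal/mol above that of the endo meta path.

Next I go to the saddle points. Bond orders are Wiberg bond orders in the IAO basis and charges are IAO charges, at B3LYP-D3(BJ)/def2-SVP. The ortho pair comes first. The optimised structures have lengths of 1.91 Å for C6-C7 and 1.99 Å for C8-O1 at the transition state of the endo ortho path and lengths of 1.94 Å for C6-C7 and 1.99 Å for C8-O1 at the transition state of the exo ortho path. For the meta pair I read lengths of 1.83 Å for C8-C7 and 2.06 Å for C6-O1 at the transition state of the endo meta path and lengths of 1.84 Å for C8-C7 and 2.08 Å for C6-O1 at the transition state of the exo meta path. At the transition state of the endo meta path, C6-O1 is less advanced than C8-C7, and C8-C7 is further along than C6-O1 at the transition state of the exo meta path. The transition state is central in all four paths.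

Then the two ring carbons that take the new bonds. I find C6 with a charge of 0.14 e at the transition state of the endo ortho path and C8 with a charge of 0.18 e. In the meta pairing I take C8 with a charge of 0.04 e at the transition state of the endo meta path and C6 with a charge of 0.27 e.

O1 is the atom I look at now. In rising order of the charge on O1 at the transition state: the endo meta path, -0.50 e, and the exo meta path, -0.50 e, about the same; the endo ortho path, -0.47 e, and the exo ortho path, -0.47 e, about the same.

Does the charge on O1 go along with the barrier here?

Among the four paths, in every pair that differs in both, the lower barrier in electronic energy above the separated molecules at ωB97M-V/def2-TZVP//B3LYP-D3(BJ)/def2-SVP in the gas phase goes with the more negative charge on O1 at the transition state.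

Now the reaction energies. The calculation has a reaction energy of -2.2 kcal/mol in electronic energy between the separate, relaxed molecules of the two sides at ωB97M-V/def2-TZVP//B3LYP-D3(BJ)/def2-SVP in the gas phase on the endo ortho path. Beside it stands a reaction energy of -3.8 kcal/mol in electronic energy between the separate, relaxed molecules of the two sides at ωB97M-V/def2-TZVP//B3LYP-D3(BJ)/def2-SVP in the gas phase on the exo ortho path. I turn to the meta pairing and find a reaction energy of -4.7 kcal/mol in electronic energy between the separate, relaxed molecules of the two sides at ωB97M-V/def2-TZVP//B3LYP-D3(BJ)/def2-SVP in the gas phase on the endo meta path. Its partner comes to a reaction energy of -5.6 kcal/mol in electronic energy between the separate, relaxed molecules of the two sides at ωB97M-V/def2-TZVP//B3LYP-D3(BJ)/def2-SVP in the gas phase on the exo meta path.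

Does the reaction energy go along with the barrier?

Among the four paths, in every pair that differs in both, the lower barrier in electronic energy above the separated molecules at ωB97M-V/def2-TZVP//B3LYP-D3(BJ)/def2-SVP in the gas phase goes with the lower reaction energy between the separate, relaxed molecules of the two sides; in one further pair the barrier differs though the reaction energy does not.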